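What the forecaster could see was the drawn reaction, `C[C@@H:6]([OH:1])[CH2:8][CH:5]=[O:3]>>C[CH:6]=[O:1].[OH:3][CH:5]=[CH2:8]`, the list of bonds that change, and the level and medium of the calculation. What it could not see was any energy, any length or any bond order. The starting material `C[C@@H:6]([OH:1])[CH2:8][CH:5]=[O:3]` carries a hydroxyl group on C6 and an aldehyde group at C5, with the methylene carbon C8 between them. In the products, `C[CH:6]=[O:1]` and `[CH2:8]=[CH:5][OH:3]`, the former H1 sits on O3. Three bonds are made or lost as drawn: O3-H1 forms, O1-H1 breaks, and C6-C8 breaks. The six atoms O1, H1, O3, C5, C8 and C6 make up the ring of the transition state.

The forecaster pictured a single cyclic hydrogen transfer coupled to cleavage of a carbon-carbon bond. It reasoned that the methyl group on C6 would help the developing carbonyl group a little. It also reasoned that, without a catalyst, the loss of a carbon-carbon single bond and the making of an enol should still cost a good deal of energy, and from processes of this type it guessed its barrier. The forecaster expected the products to lie above the starting material, so that the transition state should look like the products. On the geometry, the forecaster expected the carbon-carbon bond to be stretched past the midpoint toward rupture. The hydrogen was expected to stand roughly midway between the two oxygen atoms. The forecaster concluded that the transition state would be late.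

The geometry comes before the energy. At the outset the calculation gives O1-H1 at 0.97 Å at the reactant end of the path and C6-C8 at 1.54 Å. At the saddle point it finds 1.16 Å for O3-H1 and 1.26 Å for O1-H1 and 2.10 Å for C6-C8 at the transition state, with a single imaginary frequency of 1105i cm-1. On the character of that mode, of the stretching of the three forming and breaking bonds in the imaginary mode, O1-H1 makes up 53%, and of the stretching of the three forming and breaking bonds in the imaginary mode, C6-C8 makes up 2%.

How far the bonds have changed is a question of bond orders, and a convention is needed: the bond orders are of Wiberg's kind, in the IAO basis and the charges are IAO charges, at B3LYP-D3(BJ)/def2-SVP. By that count, O3-H1 has made 60% of its change in bond order at the transition state, and C6-C8 has made 57% of its change in bond order. For the two bonds to the hydrogen, at the transition state, O1-H1 and O3-H1 are about equally far along. Over the whole set, the three forming and breaking bonds have made 59% of their change in bond order on average at the transition state. As for the course of the reaction, the path runs in one stage.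

The energies also need their convention: unless something else is named, an energy here is an electronic energy at ωB97M-V/def2-TZVP on geometries from B3LYP-D3(BJ)/def2-SVP in the gas phase, and a barrier is counted from the minimum at the reactant end of the path. For the climb the calculation gives a barrier of 37.6 kcal/mol in electronic energy above the minimum at the reactant end of the path at ωB97M-V/def2-TZVP//B3LYP-D3(BJ)/def2-SVP in the gas phase. Across the step it gives a reaction energy of 16.2 kcal/mol in electronic energy between the minima at the two ends of the path at ωB97M-V/def2-TZVP//B3LYP-D3(BJ)/def2-SVP in the gas phase.

The verdicts can now be taken item by item. On the energy, the blind forecast of 38.0 kcal/mol for the barrier in electronic energy above the minimum at the reactant end of the path at ωB97M-V/def2-TZVP//B3LYP-D3(BJ)/def2-SVP in the gas phase came out 0.4 kcal/mol too high, which counts as a hit. On the bond from the hydroxyl oxygen to its hydrogen, the blind forecast of 1.20 Å for O1-H1 at the transition state came out 0.06 Å too short, which counts as a hit. On the carbon-carbon bond, the forecast of 2.20 Å for C6-C8 came out 0.10 Å too long, which counts as a hit. On the place of the saddle point along the path, the blind forecast that the transition state would be late does not hold: this is a central transition state.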